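Which bonds have to be made and broken in `O=[N+]([O-])c1cccc([N+:8]([CH-:2][CH:3]=[CH2:5])=[CH2:7])c1>>O=[N+]([O-])c1cccc([N:8]2[CH:2]=[CH:3][CH2:5][CH2:7]2)c1`?

As drawn, from left to right, this step is a 1,5-electrocyclisation of a C-vinyl azomethine ylide.

Which bonds change between the two structures? Four do. C7-C5 forms. C2-C3 rises to a double bond. N8-C7 drops to a single bond, and C3-C5 drops to a single bond. As drawn, no bond breaks: N8-C7 and C3-C5 each keep a single link between their atoms.

How are the reacting atoms joined in the reactant, `[CH2:5]=[CH:3][CH-:2][N+:8](=[CH2:7])c1cccc([N+](=O)[O-])c1`? They form an open chain of five atoms, C7, N8, C2, C3 and C5, with a methylene end at each terminus. N8 stands in the chain and carries the formal positive charge. It holds C7 by a double bond and also bears C2 and the aryl ring. C2 bears one hydrogen and the formal negative charge. It is joined to C3, which bears one hydrogen and holds the methylene end C5 by a double bond.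

What sits at these atoms beyond hydrogen? The aryl ring on N8 is the one substituent of the chain. This benzene ring carries a nitro group meta to N8, and that group appears unchanged on both sides of the reaction. C2, C3, C5 and C7 bear hydrogens alone.

What is new in the product, `O=[N+]([O-])c1cccc([N:8]2[CH:2]=[CH:3][CH2:5][CH2:7]2)c1`? The new bond C7-C5 closes a five-membered ring of N8, C2, C3, C5 and C7. The ring holds its one double bond between C2 and C3, and C5 and C7 are now two neighbouring methylene groups. N8 is a neutral ring nitrogen bearing the aryl group.

Barriers from the reactant at its lowest located minimum, in electronic energy, in the gas phase, on geometries optimised at B3LYP-D3(BJ)/def2-SVP.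

This step's barrier reads 8.5 kcal/mol at B3LYP-D3(BJ)/def2-SVP and 9.1 kcal/mol at B3LYP-D3(BJ)/def2-TZVP, a move by +0.6 kcal/mol.

The 93 steps of its class computed alike show +0.5 kcal/mol in the median for that change, eight of ten between +0.3 kcal/mol and +1.0 kcal/mol: this step lies inside that span.

A small median move, +0.5 kcal/mol: what counts on a next step of this class computed alike is the allowance, 0.5 kcal/mol around the barrier at B3LYP-D3(BJ)/def2-SVP with the median added: it held in eight of ten or more of these steps.

For this step the sum is 9.0 kcal/mol and the barrier at B3LYP-D3(BJ)/def2-TZVP 9.1 kcal/mol: 0.1 kcal/mol apart, within the allowance; with nothing added the two barriers lie 0.6 kcal/mol apart; this step is itself among the 93 steps counted.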